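In `FC(F)(F)[C:4]1=[CH:3][CH2:1]O[CH2:7]1` the ring holds five atoms: the oxygen, the two saturated carbons C1 and C7 that flank it, and the two carbons C3 and C4 that share the drawn double bond. C1 is bonded to the oxygen and to C3, and it bears H1. C7 is bonded to the oxygen and to C4, and it bears H7. C1 and C7 are not bonded to each other: the oxygen joins them on one side, and C3 and C4 join them on the other. The trifluoromethyl group sits on C4, so it stands right next to C7 and two bonds away from C1. C3 bears a single hydrogen. The oxygen and the trifluoromethyl group carry no bond that changes. The drawn step is `FC(F)(F)[C:4]1=[CH:3][CH2:1]O[CH2:7]1>>FC(F)(F)[c:4]1[cH:3][cH:1]o[cH:7]1.[H][H]`. The step drawn here, read from left to right, is a loss of dihydrogen from a five-membered ring (a 1,4-elimination across the ring). Read from the two sides of the arrow, H1-C1 and C7-H7 break and H1-H7 forms, so the two hydrogens leave the ring as one molecule, `[H][H]`. In the ring that remains, `FC(F)(F)[c:4]1[cH:3][cH:1]o[cH:7]1`, C1-C3 and C4-C7 gain double-bond character and C3-C4 drops to a single bond.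

From these structures the forecaster reasoned that the step would be a six-electron cyclic process with no intermediate. It concluded that the path would run in a single stage through one transition state. The forecaster pictured that the two hydrogens would approach each other as both carbon-hydrogen bonds stretched. The forecaster argued that both of these bonds would have to weaken before H1-H7 was far enough along to pay this back. It expected the new ring to bring a modest gain, and it expected the trifluoromethyl group on C4 to change little. The forecaster judged the barrier from these costs. The forecaster pictured that the carbon-hydrogen bonds would lengthen ahead of the new bond. It concluded that H1-C1 would change before H1-H7. The forecaster assumed that the step would be uphill and that the transition state would have to carry the ring toward the geometry of the product. It concluded that the transition state would be late.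

The reaction can now be followed along its path, through the stretch in which the bonds change. By bond order is meant the Wiberg bond order in the IAO basis, by charge the IAO charge. For the energies, barriers are counted from the minimum at the reactant end of the path; unless something else is named they are given in electronic energy, in the gas phase, at B3LYP-D3(BJ)/def2-SVP. H1-C1, C7-H7 and H1-H7 are the three bonds to read at each point. 1% into the stretch of the path in which the bonds change, the electronic energy at B3LYP-D3(BJ)/def2-SVP in the gas phase stands at 22.6 kcal/mol above the minimum at the reactant end of the path; H1-H7 is 1.66 Å long (bond order 0.04), H1-C1 is 1.17 Å long (0.86), C7-H7 is 1.16 Å long (0.87).

Where on this stretch does the highest point of the climb lie? The transition state comes at 37% of the stretch of the path in which the bonds change. All three bonds can be read again at that saddle point. 37% into the stretch of the path in which the bonds change, the electronic energy at B3LYP-D3(BJ)/def2-SVP in the gas phase stands at 51.8 kcal/mol above the minimum at the reactant end of the path; H1-H7 is 1.05 Å long (bond order 0.43), H1-C1 is 1.52 Å long (0.45), C7-H7 is 1.50 Å long (0.46). How high is it? The climb comes out as a barrier of 51.8 kcal/mol in electronic energy above the minimum at the reactant end of the path at B3LYP-D3(BJ)/def2-SVP in the gas phase. Beside it stands a barrier of 54.7 kcal/mol in electronic energy above the minimum at the reactant end of the path at ωB97M-V/def2-TZVP//B3LYP-D3(BJ)/def2-SVP in the gas phase. For the height, the blind forecast of 49.0 kcal/mol for the barrier in electronic energy above the minimum at the reactant end of the path at B3LYP-D3(BJ)/def2-SVP in the gas phase was 2.8 kcal/mol too low. The blind forecast that the transition state would be late does not hold: judged by how far the bond changes have come, the transition state is central. As to the shape of the path, the forecast that the path would run in one stage holds: the path has a single stage.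

How do the two breaking bonds compare with each other on the way? Along the path H1-C1 and C7-H7 change together. At the transition state, H1-C1 and C7-H7 are about equally far along. The blind forecast that H1-C1 would change before H1-H7 along the path has the bond orders leaning in its favour: they put H1-C1 ahead at the transition state, though the lead is not wide enough on every measure for a firm call.

The remaining point to read lies near the close of the stretch, where the new bond and the two bonds to carbon can be compared once more. 97% into the stretch of the path in which the bonds change, the electronic energy at B3LYP-D3(BJ)/def2-SVP in the gas phase stands at 24.7 kcal/mol above the minimum at the reactant end of the path; H1-H7 is 0.77 Å long (bond order 0.93), H1-C1 is 2.12 Å long (0.05), C7-H7 is 2.10 Å long (0.05). The point at 97% of that stretch is not the path's end: its energy stands 13.2 kcal/mol above the minimum at the product end of the path. The step has an 11.5 kcal/mol reaction energy in electronic energy between the minima at the two ends of the path at B3LYP-D3(BJ)/def2-SVP in the gas phase.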